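`[CH:9]#[N+:7][O-:8].O=C1C=CC(=O)N1C[CH:4]=[CH2:5]`

Notes on one series, for later. One position varies: the group on C9, and the groups tried there are hydrogen, bromo, methyl, vinyl and chloro. The three-atom unit that carries this group is C9, N7 and O8, drawn with a triple bond from C9 to a positively charged N7, and with a negatively charged O8. The hydrogen member has `C#[N+][O-]`, the bromo member `[O-][N+]#CBr`, the methyl member `CC#[N+][O-]`, the vinyl member `C=CC#[N+][O-]` and the chloro member `[O-][N+]#CCl`. The partner is the same molecule throughout, `[CH2:5]=[CH:4]CN1C(=O)C=CC1=O`: a five-membered ring with two carbonyl groups and a ring double bond, whose ring nitrogen bears a methylene linked to C4, and C4 is double-bonded to the terminal C5.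

All five run the same reaction, written here for the hydrogen member: `[CH:9]#[N+:7][O-:8].O=C1C=CC(=O)N1C[CH:4]=[CH2:5]>>O=C1C=CC(=O)N1C[C@@H:4]1[O:8][N:7]=[CH:9][CH2:5]1`. Two new bonds form, C9-C5 and O8-C4. C5-C4 drops to a single bond. C9-N7 goes from triple to double as drawn. N7-O8 is a single bond on both sides as drawn. At the transition state the reacting atoms C9, N7, O8, C4 and C5 form a ring of five atoms. The product of the hydrogen member is `O=C1C=CC(=O)N1C[C@H]1CC=NO1`, and the double bond of the carbonyl ring is still there in it.

What differs sits directly on C9, one of the atoms that takes a new bond. Grouping by the atom on C9: bromo and chloro put a halogen there, methyl and vinyl put a carbon there, and the vinyl group adds a double bond right next to C9. The hydrogen member stands by itself. In every product the group stays on C9, now a carbon double-bonded to N7.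

Open questions: how high is the barrier in each member? And what changes along with it from member to member: the charge on C9, how far the new bonds have come, how evenly they change, the reaction energy?

Energies are given in electronic energy at ωB97M-V/def2-TZVP//B3LYP-D3(BJ)/def2-SVP in the gas phase, unless something else is named, and a barrier is counted from the separated molecules. In the calculation, the barrier in electronic energy above the separated molecules at ωB97M-V/def2-TZVP//B3LYP-D3(BJ)/def2-SVP in the gas phase for the hydrogen member, 12.4 kcal/mol, is higher than that for the bromo member, 8.1 kcal/mol. For the two members with a carbon on C9, the computed result is that the barrier in electronic energy above the separated molecules at ωB97M-V/def2-TZVP//B3LYP-D3(BJ)/def2-SVP in the gas phase for the methyl member, 11.4 kcal/mol, and that for the vinyl member, 10.5 kcal/mol, are about the same. Now the chloro member: the calculation has that the lowest barrier in electronic energy above the separated molecules at ωB97M-V/def2-TZVP//B3LYP-D3(BJ)/def2-SVP in the gas phase in the series is 6.8 kcal/mol, for the chloro member. The five span a range of 5.6 kcal/mol between the lowest and the highest value of the barrier in electronic energy above the separated molecules at ωB97M-V/def2-TZVP//B3LYP-D3(BJ)/def2-SVP in the gas phase in the series.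

The group sits right on C9. The next quantity to ask about is the charge on that atom at the transition state. A word on terms: by bond order is meant the Wiberg bond order in the IAO basis, by charge the IAO charge, at B3LYP-D3(BJ)/def2-SVP. Computed over the five, in rising order of the charge on C9 at the transition state: the hydrogen member, -0.12 e, and the bromo member, -0.10 e, about the same; the chloro member, -0.04 e; the vinyl member, 0.05 e, and the methyl member, 0.06 e, about the same. Does the charge on C9 at the transition state go along with the barrier here?

Among the five members, in four of the seven pairs that differ in both, the lower barrier in electronic energy above the separated molecules at ωB97M-V/def2-TZVP//B3LYP-D3(BJ)/def2-SVP in the gas phase goes with the more negative charge on C9 at the transition state, in the other three with the more positive: the two do not go one way together; in one further pair the barrier differs though that charge does not.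

Next, how far have the two new bonds come at the transition state? In the calculation, the transition state is early in all five members. The two forming bonds have made 27% of their change in bond order on average at the transition state of the hydrogen member, and the two forming bonds have made 27% of their change in bond order on average at the transition state of the vinyl member. For the methyl group, the two forming bonds have made 28% of their change in bond order on average at the transition state of the methyl member. With a halogen on C9, the two forming bonds have made 24% of their change in bond order on average at the transition state of the bromo member, and the two forming bonds have made 23% of their change in bond order on average at the transition state of the chloro member.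

How evenly do the two new bonds change? The computed measure for this is the synchronicity: the optimised structures have a synchronicity of 0.80 at the transition state of the hydrogen member, a synchronicity of 0.82 at the transition state of the vinyl member and a synchronicity of 0.83 at the transition state of the methyl member. The two halogen members show a synchronicity of 0.83 at the transition state of the bromo member and a synchronicity of 0.83 at the transition state of the chloro member.

One quantity remains, taken from the relaxed molecules of both sides in the calculation: in rising order of the reaction energy in electronic energy between the separate, relaxed molecules of the two sides at ωB97M-V/def2-TZVP//B3LYP-D3(BJ)/def2-SVP in the gas phase: the chloro member, -63.8 kcal/mol; the bromo member, -60.9 kcal/mol; the vinyl member, -54.2 kcal/mol; the methyl member, -52.6 kcal/mol, and the hydrogen member, -51.8 kcal/mol, about the same. Does the reaction energy go along with the barrier here?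

Among the five members, in every pair that differs in both, the lower barrier in electronic energy above the separated molecules at ωB97M-V/def2-TZVP//B3LYP-D3(BJ)/def2-SVP in the gas phase goes with the lower reaction energy between the separate, relaxed molecules of the two sides.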